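`C[C@@H]1CC[C:1](=[O:2])[C@@H]2CC[C@@H](C(C)(C)O)C[C@@]12C.[IrH+:4]<-1<-2<-3<-4<-5(<-[c]6(C)[c]4([c]3([c]2([c-]16C)C)C)C)[N:7](CC[NH2:6]5)S(=O)(=O)C`

The organic partner is a ketone built on a decalin frame. C1 is its carbonyl carbon and O2 its carbonyl oxygen. One methyl group sits on the ring that holds the ketone, another sits on a ring-fusion carbon, and the second ring carries a tertiary alcohol side chain. This ketone is attached to the metal by no bond at all, neither through C1 nor through O2; it lies beside an iridium complex, and the step under examination reads `C[C@@H]1CC[C:1](=[O:2])[C@@H]2CC[C@@H](C(C)(C)O)C[C@@]12C.[IrH+:4]<-1<-2<-3<-4<-5(<-[c]6(C)[c]4([c]3([c]2([c-]16C)C)C)C)[N:7](CC[NH2:6]5)S(=O)(=O)C>>C[C@@H]1CC[C@H:1]([OH:2])[C@@H]2CC[C@@H](C(C)(C)O)C[C@@]12C.[Ir+:4]1<-2<-3<-4<-5(<-[c-]6(C)[c]2([c]5([c]3([c]46C)C)C)C)[NH:6]CC[N:7]1S(=O)(=O)C`. What happens here is a transfer of two hydrogens, one from iridium and one from nitrogen, to a carbonyl group. As drawn, C1-H4 and O2-H6 form while Ir4-H4 and N6-H6 break. A neural network potential named OrbMol v2 gave both geometries and energies. Turning to the metal, at the start Ir4 holds pentamethylcyclopentadienyl and a mesylated ethylenediamine. The chelate ring contains Ir4, N6 and N7, with a two-carbon bridge between the nitrogens; N6 bears H6, and N7 bears the sulfonyl group. This is a single step of the cycle, from a complex taken as formed.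

The drawing leaves several questions open. What overall charge does the complex carry? The charges drawn on the metal and on its ring cancel, and the complex is neutral. How do the partners stand at each end? At the start and at the end the two drawn molecules lie together as one complex. Where do the moving hydrogens stand midway? At the transition state the hydride lies nearer to carbon than to the metal but still bridges both, and the proton is on the move. How far has the metal let go of H4? Before the step Ir4-H4 is 1.60 Å, at the transition state 1.86 Å. How far has C1 taken it up? At the saddle point C1-H4 is 1.26 Å, after the step 1.10 Å. What of the other hydrogen, H6? N6-H6 passes from 1.02 Å before the step to 1.19 Å at the saddle point. What does it reach on oxygen? After the step O2-H6 comes to 0.98 Å. No length is given for O2-H6 at the saddle point, where the method is less sure. How straight is the path of each hydrogen? At the transition state the angle Ir4-H4-C1 comes to 149°, and at the saddle point the angle N6-H6-O2 comes to 163°. How does the carbonyl bond respond? O2-C1 passes from 1.22 Å through 1.32 Å in the transition state to 1.42 Å. Does the chelate feel the change? Ir4-N6 stands at 2.10 Å at the saddle, against 2.15 Å before the step and 1.99 Å after the step. Before the step Ir4-N7 is 2.11 Å, at the transition state 2.09 Å, after the step 2.01 Å.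

What does the step cost in energy? OrbMol v2 was fitted to ωB97M-V/def2-TZVPD; a small network taught at that level on similar steps corrected its electronic energies. The electronic energies contain no zero-point energy, and a hydrogen moves in this step. Energies are gas-phase electronic energy, measured from the first minimum. The step demands a climb of 24.6 kcal/mol to the saddle point. The barrier counts from one conformer and arrangement of the partners, and a lower one may exist. Where does the final form lie against the start? Counted from the start, the final form is 7.3 kcal/mol higher.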